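`C[C:9](=[CH2:1])[C:7](c1cccnc1)=[N+:5]=[N-:3]`

Let us start with what we can read off the board. C7 carries the diazo group and a pyridine ring. C9, its neighbour, carries a methyl group and is joined by a double bond to C1, a methylene end. The step as drawn is `C[C:9](=[CH2:1])[C:7](c1cccnc1)=[N+:5]=[N-:3]>>C[C:9]1=[C:7](c2cccnc2)[N:5]=[N:3][CH2:1]1`.

As drawn, from left to right, this step is a 1,5-electrocyclisation of a vinyldiazo compound to a 3H-pyrazole.

The right-hand side holds a five-membered ring. Comparing the two drawings, we see that C1-N3 forms, C9-C7 rises to a double bond, and C1-C9 and C7-N5 drop to single bonds.

From the structures one would expect the barrier to hinge on how easily the conjugated diazo alkene can twist until N3 reaches C1. The forecaster reasoned that this twist would give up part of the delocalisation over the alkene and the pyridine ring. It argued that the pyridine ring should favour the starting material over the transition state. That should push the barrier upward. The forecaster reasoned that a weak diazo linkage of high energy would be traded for a new carbon-nitrogen single bond. Two double bonds should stay in the ring, so the step should run clearly downhill.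

Now let us ask how high the climb to the saddle point is. Before we write anything down, we agree on our terms: the level is ωB97M-V/def2-TZVP//B3LYP-D3(BJ)/def2-SVP in the gas phase and the energies are given in electronic energy, unless something else is named; a barrier is counted from the reactant at its lowest located minimum.

Our starting point on the board is a barrier in electronic energy above the reactant at its lowest located minimum at ωB97M-V/def2-TZVP//B3LYP-D3(BJ)/def2-SVP in the gas phase that comes to 25.9 kcal/mol. The blind forecast of 22.0 kcal/mol for the barrier in electronic energy above the reactant at its lowest located minimum at ωB97M-V/def2-TZVP//B3LYP-D3(BJ)/def2-SVP in the gas phase was 3.9 kcal/mol too low.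

We keep that line and work down through the kinds of energy. Zero-point motion comes on next, and we write a barrier in electronic energy with zero-point energy above the reactant at its lowest located minimum at ωB97M-V/def2-TZVP//B3LYP-D3(BJ)/def2-SVP in the gas phase that comes to 25.1 kcal/mol. The enthalpy line carries a barrier in enthalpy above the reactant at its lowest located minimum at ωB97M-V/def2-TZVP//B3LYP-D3(BJ)/def2-SVP in the gas phase that comes to 24.5 kcal/mol. Free energy joins the board as a barrier in free energy (harmonic, 1 atm) above the reactant at its lowest located minimum at ωB97M-V/def2-TZVP//B3LYP-D3(BJ)/def2-SVP in the gas phase that comes to 25.8 kcal/mol. Now the low modes get their own treatment, and we have a barrier in free energy (low modes after Grimme, 1 atm) above the reactant at its lowest located minimum at ωB97M-V/def2-TZVP//B3LYP-D3(BJ)/def2-SVP in the gas phase that comes to 25.7 kcal/mol.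

One choice remains for us to make. The standard state is the reference to which a free energy is referred: a fixed pressure for a gas, a fixed molar concentration for dissolved species. With the molar reference, the harmonic line carries a barrier in free energy (harmonic, 1 M) above the reactant at its lowest located minimum at ωB97M-V/def2-TZVP//B3LYP-D3(BJ)/def2-SVP in the gas phase that comes to 25.8 kcal/mol. The low-mode line carries a barrier in free energy (low modes after Grimme, 1 M) above the reactant at its lowest located minimum at ωB97M-V/def2-TZVP//B3LYP-D3(BJ)/def2-SVP in the gas phase that comes to 25.7 kcal/mol.

That leaves us the question of where the step leads. We start with a reaction energy of -12.3 kcal/mol in electronic energy between the minima at the two ends of the path at B3LYP-D3(BJ)/def2-SVP in the gas phase. The calculation then gives a reaction energy of -18.2 kcal/mol in electronic energy between the minima at the two ends of the path at ωB97M-V/def2-TZVP//B3LYP-D3(BJ)/def2-SVP in the gas phase. We close the board with a reaction energy of -17.0 kcal/mol in electronic energy between the separate, relaxed molecules of the two sides at ωB97M-V/def2-TZVP//B3LYP-D3(BJ)/def2-SVP in the gas phase. The blind forecast of -33.0 kcal/mol for the reaction energy in electronic energy between the separate, relaxed molecules of the two sides at ωB97M-V/def2-TZVP//B3LYP-D3(BJ)/def2-SVP in the gas phase was 16.0 kcal/mol too low.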